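The drawing `C[C:9](=O)[CH:8](C)[N:6]=[O:7]>>C[C:9](=O)/[N+:6]([O-:7])=[CH:8]/C` places an acetyl group and a nitroso group on one carbon: C8 carries the carbonyl carbon C9, the nitrogen N6, a methyl group and a hydrogen. A carbon-nitrogen bond forms, a carbon-carbon bond breaks, a carbon-nitrogen single bond becomes a double bond and a nitrogen-oxygen double bond becomes a single bond: this step and the other members of its class, steps that start from one molecule, taken from a public data set and computed anew, share this pattern of bonds. The sorting looks at the changing bonds and at which of them share an atom, at nothing beyond in the molecule; the members hold up to 8 non-hydrogen atoms.

C9 holds a doubly bonded oxygen and a methyl group, and its remaining bond runs to C8. N6 has a single bond to C8 and a double bond to O7, and the reactant carries formal charges on none of its atoms. N6 and C9 are both neighbours of C8 and share no bond in this molecule. The step joins them: C9-N6 forms and C8-C9 breaks, and the acetyl group changes its point of attachment from C8 to N6. At the saddle point C8, C9 and N6 form a three-membered ring, with O7 outside it. C8-N6 rises to a double bond and N6-O7 drops to a single bond in the product `C/[CH:8]=[N+:6](\[O-:7])[C:9](C)=O`. N6 now bears the acetyl group and a formal positive charge, O7 a formal negative charge, and C8 a methyl group and a hydrogen beside its double bond to nitrogen.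

Both barriers count from the minimum at the reactant end of the path, at B3LYP-D3(BJ)/def2-SVP in the gas phase, with geometries and harmonic frequencies of that level; in this class one molecule passes through the saddle point. A barrier with zero-point energy is the electronic barrier plus the change in the energy that vibrations retain at absolute zero. This step has an electronic barrier of 30.3 kcal/mol; with zero-point energy it stands at 29.3 kcal/mol: a correction of -1.0 kcal/mol. -1.7 kcal/mol is the median correction over 31 of the class's steps, and -2.4 kcal/mol to -1.0 kcal/mol holds four in five of them; the step told here lies at the upper end of that range. With only the electronic barrier of a further step in hand: take off 1.7 kcal/mol, keep 0.7 kcal/mol as margin; at least four of five counted steps lay inside. Tried on this step: 30.3 kcal/mol with 1.7 kcal/mol taken off comes to 28.6 kcal/mol; the calculation gives 29.3 kcal/mol: 0.7 kcal/mol off, inside the margin.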